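What can be trusted before any energy is asked for? Only the structures, so those come first: `CC(C)/[CH:8]=[S+:5]/[O-:9].C[C:1](C(=O)C(F)(F)F)=[CH2:4]>>CC(C)[C@@H:8]1[S:5][O:9][C@:1](C)(C(=O)C(F)(F)F)[CH2:4]1`. In the sulfine, C8 carries a hydrogen and an isopropyl group and is double-bonded to S5, which bears the formal positive charge, while the formal negative charge sits on O9. In the alkene, C4 is a plain methylene end. C1 carries a methyl group and a carbonyl group, and that carbonyl carbon in turn bears the trifluoromethyl group.

The step drawn here, read from left to right, is a 1,3-dipolar cycloaddition of a sulfine (a thiocarbonyl oxide) to an alkene.

What has to change? Two bonds form, C8-C4 and O9-C1. C8-S5 drops to a single bond, and C4-C1 drops to a single bond. The product is a ring of five atoms: C8, S5, O9, C1 and C4.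

At the saddle point the reacting atoms form a ring of five atoms; the approach is endo, and the carbonyl group on C1 is s-trans to the reacting double bond beside it. The saddle point and the minima on both sides were optimised at B3LYP-D3(BJ)/def2-SVP, and every other level here is a single point on those geometries. That leaves a sceptic with plain questions. How high is the barrier at the level that supplied the geometries? What does a second basis set give for it? What does a different level altogether give? And how far does each stand from the first?

Barriers are counted from the separated molecules; unless something else is named they are given in electronic energy, in the gas phase, at B3LYP-D3(BJ)/def2-SVP. The calculation assigns this step a 2.6 kcal/mol barrier in electronic energy above the separated molecules at B3LYP-D3(BJ)/def2-SVP in the gas phase. With the basis set exchanged, the step has a 3.3 kcal/mol barrier in electronic energy above the separated molecules at B3LYP-D3(BJ)/6-31G(d)//B3LYP-D3(BJ)/def2-SVP in the gas phase. With functional and basis set both exchanged, the step carries a 15.4 kcal/mol barrier in electronic energy above the separated molecules at M06-2X/def2-TZVP//B3LYP-D3(BJ)/def2-SVP in the gas phase.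

What energy lies between the two sides of the reaction? For the level of the geometries, the calculation finds a -43.4 kcal/mol reaction energy in electronic energy between the separate, relaxed molecules of the two sides at B3LYP-D3(BJ)/def2-SVP in the gas phase. The second basis set brings a -41.1 kcal/mol reaction energy in electronic energy between the separate, relaxed molecules of the two sides at B3LYP-D3(BJ)/6-31G(d)//B3LYP-D3(BJ)/def2-SVP in the gas phase. The third level brings a -33.5 kcal/mol reaction energy in electronic energy between the separate, relaxed molecules of the two sides at M06-2X/def2-TZVP//B3LYP-D3(BJ)/def2-SVP in the gas phase.

One question remains open: the size and direction of each shift in the barrier. For the second basis set, set against B3LYP-D3(BJ)/def2-SVP, B3LYP-D3(BJ)/6-31G(d)//B3LYP-D3(BJ)/def2-SVP moves the barrier, counted from the separated molecules, by 0.7 kcal/mol, which counts as about the same, both in electronic energy in the gas phase. Turning to the remaining level, set against B3LYP-D3(BJ)/def2-SVP, M06-2X/def2-TZVP//B3LYP-D3(BJ)/def2-SVP raises the barrier, counted from the separated molecules, by 12.8 kcal/mol, both in electronic energy in the gas phase.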